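What could the forecaster see, and what not? It saw the structures and the two bonds that change, and it saw no energy and no distance from the calculation. The step as drawn is `Nc1n[c:1](c2ncn(Cc3[n+](cc(c(OC)c3C)C)[O-])c2n1)[Cl:4].C[S-:9]>>n1c(nc2c(ncn2Cc2[n+](cc(c(c2C)OC)C)[O-])[c:1]1[S:9]C)N.[Cl-:4]`. The change drawn is an attack by an anion on an aromatic carbon that bears a halogen.

C1 belongs to a six-membered ring with two nitrogens, fused to a five-membered ring, and it bears Cl4. S9 is the sulfur of the methanethiolate and carries the negative charge. C1-S9 forms and C1-Cl4 breaks. Two things have to be known: how high the barrier stands, and how long these two bonds are at the saddle point.

The forecaster reasoned that the pyrimidine ring nitrogens and the fused imidazole would take up the negative charge as sulfur adds. It expected a single highest point with sulfur partly bonded and the carbon-chlorine bond only moderately stretched. The sulfur distance there should stand well above that of a normal aryl sulfide, and C1-Cl4 should be somewhat longer than in the reactant. The thiolate should be held by weak contacts to the amino group or to polarized carbon-hydrogen bonds, and part of that hold should be given up as sulfur moves to C1. Attack on the ring carbon should also disturb the ring. The forecaster concluded that these costs would shape the barrier.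

Which energy is meant, and from which calculation? The scale is gas-phase electronic energy, from the complex of both partners. The origin of the coordinates and energies is a neural network potential, OrbMol v2.

What is the barrier, then? The computation gives a barrier of 11.1 kcal/mol. The blind forecast of 11.0 kcal/mol for the barrier lay 0.1 kcal/mol too low. And the balance of the step? The two sides stand apart by a reaction energy of -31.1 kcal/mol, between the path's two minima, with the products together as one complex. One conformer and arrangement of the partners was followed, and a lower one is not ruled out.

What remains is the geometry of the transition state, bond by bond. GFN2-xTB supplied both the charges and the Wiberg bond orders. The product shows C1-S9 of length 1.75 Å at the path's end. The saddle point has a bond order of 0.36 for C1-S9 in the transition structure and C1-S9 at 2.44 Å in the transition structure. The forecast of 2.25 Å for C1-S9 came out 0.19 Å too short.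

What of the bond to chlorine? The reactant has a C1-Cl4 separation of 1.73 Å at the reactant end. The saddle point has a bond order of 0.93 for C1-Cl4 in the transition structure and C1-Cl4 at 1.76 Å in the transition state. The forecast of 1.95 Å for C1-Cl4 lay 0.19 Å too long. The potential stands in for ωB97M-V/def2-TZVPD. A shift fitted to DFT on related steps lowered the energy of the saddle point by three tenths of a kcal/mol.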